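How far along its path does the saddle point of this step lie, how does that go with the reaction energy inside its class and from class to class, and does this step go with its class?

Start at the reactant end of the path, before any bond has started to change. There stands the left side of this reaction: `CC(C)(C)[C:1]1=[CH:9][C@H:2](C)[S:3](=O)(=O)[CH2:8]1>>CC(C)(C)[C:1](/[CH:9]=[CH:2]\C)=[CH2:8].O=[S:3]=O`. As drawn, from left to right, this step is a cheletropic loss of sulfur dioxide from a 3-sulfolene to a diene.

The reactant is a five-membered ring of four carbon atoms and one sulfur atom. Going round it, the atoms are C1, C9, C2, S3 and C8, and C8 is bonded back to C1. The one carbon-carbon double bond of the ring lies between C1 and C9. S3 carries two oxygen atoms, each drawn with a double bond, and it is held in the ring by two single bonds, one to C2 and one to C8.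

Now the groups at the reacting atoms. C1 bears a tert-butyl group and no hydrogen. C9, its partner in the double bond, bears one hydrogen. C2 bears a methyl group and one hydrogen, and it is the one stereocentre of the molecule as drawn. C8 is a methylene group, with two hydrogens and no other substituent. The two carbon atoms that hold S3 therefore differ as drawn: C2 carries the methyl group, while C8 stands next to C1 and so next to the carbon that bears the tert-butyl group.

Two bonds break: C2-S3 and C8-S3. S3 leaves with its two oxygen atoms as sulfur dioxide, `O=S=O`. Three carbon-carbon bonds change in the same step. C2-C9 rises to a double bond. C1-C8 rises to a double bond. C9-C1 drops to a single bond. The four carbon atoms of the former ring now form an open chain, in the order C8, C1, C9, C2, and this chain is the backbone of the diene `[CH2:8]=[C:1](/[CH:9]=[CH:2]\C)C(C)(C)C`. C8 is its methylene end. The tert-butyl group stays on C1, and the methyl group stays on C2. One molecule goes in, and two come out.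

Counted from the minimum at the reactant end of the path, the energies are electronic, at B3LYP-D3(BJ)/def2-SVP in the gas phase; how far a bond has come is measured by the share made of its change in Wiberg bond order from end to end of the path. 24.2 kcal/mol up to the saddle point, +5.1 kcal/mol from end to end of the path. At the saddle point C2-S3 measures 2.50 Å (bond order 0.25) and C8-S3 measures 2.24 Å (bond order 0.38). The 408 steps of its class, computed alike, have a median of 54% for how far the two breaking bonds have come at the saddle point, and eight of ten lie between 50% and 58%; here it is 60% on the mean: this step lies over the upper end of that span. These steps split at their median reaction energy, +1.1 kcal/mol: the half with the lower reaction energies has its saddle points at a median of 54%, the other half at 55%: within a point of each other: in this class the two halves do not part; this step is of the half with the higher reaction energies. Over 87 classes computed alike the classes' saddle points lie at a median of 27% in the most downhill third of the classes, by their median reaction energies (-107.9 kcal/mol to -31.5 kcal/mol), of 39% in the middle third and of 51% in the third at the uphill end (-9.5 kcal/mol to +39.7 kcal/mol); this step's class, at +1.1 kcal/mol, stands in the last third; for related steps textbooks know this direction, the more downhill the earlier the saddle point, as the Hammond postulate. On a next step of this step's class allow for 4 points to either side of the class's median: eight of ten or more of its steps lie within that. With the geometries unchanged, a better level, ωB97M-V/def2-TZVP, gives this step a barrier of 39.9 kcal/mol and a reaction energy of +17.3 kcal/mol. At ωB97M-V/def2-TZVP the median reaction energy for this step's class would be about +14 kcal/mol in place of +1.1 kcal/mol.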